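Two bonds have to be made in `CC(=O)[C:9]#[N+:6][O-:5].COB(OC)[CH:4]=[CH2:7]>>COB(OC)[C@H:4]1[C:9](C(C)=O)=[N:6][O:5][CH2:7]1`: C9-C4 and O5-C7. As drawn, from left to right, this step is a 1,3-dipolar cycloaddition of a nitrile oxide to an alkene.

The nitrile oxide `CC(=O)[C:9]#[N+:6][O-:5]` presents a chain of three atoms, C9, N6 and O5. C9 is triply bonded to N6, which carries a formal positive charge, and the terminal oxygen O5 carries a formal negative charge. Beyond N6, the one further substituent on C9 is an acetyl group, attached through its carbonyl carbon. The alkene `COB(OC)[CH:4]=[CH2:7]` has a double bond between C4 and C7. C4 bears one hydrogen and a boron atom, and that boron carries two methoxy groups; C7 is a methylene end with two hydrogens.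

As drawn, the carbon with the acetyl group bonds to the carbon with boron, and the oxygen bonds to the methylene end. C4-C7 drops to a single bond, and C9-N6 goes from a triple to a double bond. No hydrogen moves, the boron atom keeps both methoxy groups, and the acetyl group stays intact. At the saddle point the reacting atoms C9, N6, O5, C7 and C4 form a ring of five atoms.

The product `COB(OC)[C@H:4]1[C:9](C(C)=O)=[N:6][O:5][CH2:7]1` is a neutral molecule with a new five-membered ring, in which O5 now bears C7 as well as N6. C4 is a new stereocentre, drawn in one configuration, with hydrogen, boron, C7 and C9 as its four substituents.

Both barriers are electronic energies in the gas phase, counted from the complex of the two partners, on geometries from B3LYP-D3(BJ)/def2-SVP. The two molecules first bind to a complex that lies 9.5 kcal/mol below them at B3LYP-D3(BJ)/def2-SVP; from the separated molecules the saddle point stands at 1.1 kcal/mol: the barriers here count from the complex, where the climb starts. Keep basis-set superposition in mind: with a double-zeta basis, partners that sit close use each other's basis functions, so the complex and the saddle point both come out a few kcal/mol too low relative to the separated molecules. 0.0 kcal/mol: by so much this step's barrier moves from B3LYP-D3(BJ)/def2-SVP, 10.6 kcal/mol, to B3LYP-D3(BJ)/def2-TZVP, 10.6 kcal/mol. For that change the class's median is +0.7 kcal/mol over 1,474 steps computed alike; eight of ten lie between +0.1 kcal/mol and +1.2 kcal/mol; this step lies under the lower end of that span. In eight of ten or more of these steps the class's median, added to the barrier at B3LYP-D3(BJ)/def2-SVP, gave the barrier at B3LYP-D3(BJ)/def2-TZVP to within 0.6 kcal/mol: on a next step of the class computed alike allow for that much. This step's own sum, 11.3 kcal/mol, misses its barrier at B3LYP-D3(BJ)/def2-TZVP by 0.7 kcal/mol: more than the allowance; with nothing added the two barriers lie 0.0 kcal/mol apart; this step is itself among the 1,474 steps counted.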